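What barrier does the step `O=[C:3]1[CH:9]=[C:1](c2ccccc2)[C@H:4]1C(F)F>>O=[C:3]=[CH:9]/[C:1](c1ccccc1)=[CH:4]/C(F)F` have at each level of theory applied to it, and how far do the numbers differ from level to level?

The reactant holds a ring of four carbons: C3, C9, C1 and C4. C3 carries the carbonyl oxygen, C9 carries a hydrogen, C1 carries the phenyl group, and C4 carries a hydrogen and the difluoromethyl group. The carbonyl carbon C3 is therefore bonded directly to the carbon bearing the difluoromethyl group, and that bond, C3-C4, is the one that breaks. Reading the two sides against each other, C3-C9 rises to a double bond, C1-C4 rises to a double bond, and C9-C1 drops to a single bond. In the product, C3 is double-bonded to both the oxygen and C9, while C1 keeps the phenyl group and C4 keeps the difluoromethyl group.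

As drawn, from left to right, this step is an electrocyclic ring opening of a cyclobutenone to a vinylketene.

The saddle point and the minima on both sides were optimised at B3LYP-D3(BJ)/def2-SVP in gas phase, and every other level is a single point on those structures. Three questions are open. How high is the barrier at each level? Where does the reaction energy lie at each level, and on which side of zero? How far does each level stand from the barrier at the level of the geometry?

Unless something else is named, an energy here is an electronic energy at B3LYP-D3(BJ)/def2-SVP in the gas phase, and a barrier is counted from the reactant at its lowest located minimum. The barrier is the place to begin. Level after level on the same structures (the saddle point and the minima on both sides, from B3LYP-D3(BJ)/def2-SVP), the barrier in electronic energy above the reactant at its lowest located minimum in the gas phase reads 25.7 kcal/mol at B3LYP-D3(BJ)/def2-SVP, 26.1 kcal/mol at B3LYP/6-31G(d), 25.7 kcal/mol at B3LYP-D3(BJ)/6-31G(d), 27.0 kcal/mol at M06-2X/def2-TZVP, 28.5 kcal/mol at PBE0-D3(BJ)/def2-SVP and 26.1 kcal/mol at PBE0-D3(BJ)/def2-TZVP.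

The product side comes next, with the levels in the same order. The calculation starts from a reaction energy of 1.9 kcal/mol at B3LYP-D3(BJ)/def2-SVP in the gas phase, in electronic energy, between the reactant and the product, each at its lowest located minimum. Next comes a reaction energy of 4.1 kcal/mol at B3LYP/6-31G(d)//B3LYP-D3(BJ)/def2-SVP in the gas phase, in electronic energy, between the reactant and the product, each at its lowest located minimum. After it stands a reaction energy of 3.0 kcal/mol at B3LYP-D3(BJ)/6-31G(d)//B3LYP-D3(BJ)/def2-SVP in the gas phase, in electronic energy, between the reactant and the product, each at its lowest located minimum. The next level in line carries a reaction energy of -0.5 kcal/mol at M06-2X/def2-TZVP//B3LYP-D3(BJ)/def2-SVP in the gas phase, in electronic energy, between the reactant and the product, each at its lowest located minimum. Then comes a reaction energy of 6.3 kcal/mol at PBE0-D3(BJ)/def2-SVP//B3LYP-D3(BJ)/def2-SVP in the gas phase, in electronic energy, between the reactant and the product, each at its lowest located minimum. The final entry is a reaction energy of 3.0 kcal/mol at PBE0-D3(BJ)/def2-TZVP//B3LYP-D3(BJ)/def2-SVP in the gas phase, in electronic energy, between the reactant and the product, each at its lowest located minimum.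

That leaves the third question, taken one level at a time and in the same order. To begin, going from B3LYP-D3(BJ)/def2-SVP to B3LYP/6-31G(d)//B3LYP-D3(BJ)/def2-SVP, in electronic energy in the gas phase, moves the barrier, counted from the reactant at its lowest located minimum, by 0.4 kcal/mol, which counts as about the same. Second, going from B3LYP-D3(BJ)/def2-SVP to B3LYP-D3(BJ)/6-31G(d)//B3LYP-D3(BJ)/def2-SVP, in electronic energy in the gas phase, moves the barrier, counted from the reactant at its lowest located minimum, by 0.0 kcal/mol, which counts as about the same. Third, going from B3LYP-D3(BJ)/def2-SVP to M06-2X/def2-TZVP//B3LYP-D3(BJ)/def2-SVP, in electronic energy in the gas phase, raises the barrier, counted from the reactant at its lowest located minimum, by 1.3 kcal/mol. Fourth, going from B3LYP-D3(BJ)/def2-SVP to PBE0-D3(BJ)/def2-SVP//B3LYP-D3(BJ)/def2-SVP, in electronic energy in the gas phase, raises the barrier, counted from the reactant at its lowest located minimum, by 2.8 kcal/mol. Fifth, going from B3LYP-D3(BJ)/def2-SVP to PBE0-D3(BJ)/def2-TZVP//B3LYP-D3(BJ)/def2-SVP, in electronic energy in the gas phase, moves the barrier, counted from the reactant at its lowest located minimum, by 0.4 kcal/mol, which counts as about the same.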